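Three bonds have to be made or broken in `CS[C:8](=[S:7])[O:3][CH2:9][CH2:5]c1ccco1>>CS[C:8]([SH:7])=[O:3].c1coc([CH:5]=[CH2:9])c1`, and their atom labels name them.

As drawn, from left to right, this step is a Chugaev elimination.

H5-S7 forms, while H5-C5 and C9-O3 break. The reactant side is a single molecule, the xanthate ester `CS[C:8](=[S:7])[O:3][CH2:9][CH2:5]c1ccco1`. Its central carbon, C8, bears a methylthio group and is double-bonded to the sulfur S7. The oxygen O3 links C8 to C9, a methylene carbon. Next to C9 stands C5, a second methylene carbon, which bears H5 and a furan ring, attached through the ring carbon adjacent to the furan oxygen. The reacting atoms H5, S7, C8, O3, C9 and C5 form a ring of six atoms at the transition state.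

The product side is two molecules, and no atom on either side carries a formal charge. One of them, `CS[C:8](=[O:3])[SH:7]`, has a thiol group, with the former H5 on S7. In this molecule C8-S7 drops to a single bond, and O3-C8 rises to a double bond, which makes O3 a carbonyl oxygen. The other, `[CH2:9]=[CH:5]c1ccco1`, is a vinylfuran. C5-C9 rises to a double bond in it, with C9 as the methylene end of the vinyl group and C5 as the vinyl carbon on the furan ring.

A reaction energy here is the product side's energy less the reactant side's, taken between the separate, relaxed molecules of the two sides; the level is B3LYP-D3(BJ)/def2-SVP in the gas phase, for geometries and harmonic frequencies too; the class is one in which one molecule becomes two; each species counts as an ideal gas at 1 atm, 298.15 K.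

The electronic reaction energy of this step, 10.3 kcal/mol, becomes -6.5 kcal/mol in free energy: the correction amounts to -16.8 kcal/mol.

-12.5 kcal/mol is the entropy term by itself: splitting one molecule into two trades vibration for translation and rotation; the remaining -4.3 kcal/mol of the correction comes from zero-point energy and thermal enthalpy.

Class aside, over 8,144 computed steps in which one molecule becomes two, none larger than 24 non-hydrogen atoms, around a median of -15.1 kcal/mol, four in five of the corrections lie from -17.1 kcal/mol to -13.3 kcal/mol; without a class to go by, the estimate is the electronic reaction energy less 15.1 kcal/mol, give or take 2.0 kcal/mol. The margin is too narrow for some kinds of splitting, though, which take off about 18 kcal/mol.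

For the 152 steps counted in this class alone the correction has a median of -18.1 kcal/mol and spans -19.3 kcal/mol to -17.2 kcal/mol in four cases of five; this step's own correction lies over that range.

To estimate the reaction energy in free energy of a further step of this class, take 18.1 kcal/mol off its electronic reaction energy and allow 1.2 kcal/mol, as far as that range reaches from the median; the margins told here describe the correction's spread, not the reaction energy's accuracy.

Worked on this step, the rule by the count of molecules gives -4.8 kcal/mol; computed: -6.5 kcal/mol; 1.7 kcal/mol apart, inside the count's margin of 2.0 kcal/mol.

The class's rule on this step: 10.3 kcal/mol less 18.1 kcal/mol gives -7.8 kcal/mol, 1.3 kcal/mol from the computed -6.5 kcal/mol, outside the class's margin of 1.2 kcal/mol; here the class's rule comes nearer.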